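Which groups sit on or next to the reacting atoms, as drawn? The step is written `C[C:1](C(=[OH+])[C:9](Cl)=[CH2:3])=[CH2:6]>>C[C+:1]1C(O)=[C:9](Cl)[CH2:3][CH2:6]1`. As drawn, from left to right, this step is a Nazarov cyclisation.

What is the reactant? It is a protonated divinyl ketone, an open chain of five carbons. The central carbon of that chain carries the protonated oxygen, and the formal positive charge stands on this oxygen. There is no ring anywhere in this molecule.

What sits on each arm of the chain? The central carbon is bonded to C1 on one side and to C9 on the other. C1 bears a methyl group and a double bond to C6, a methylene end with two hydrogens. C9 bears a chlorine atom and a double bond to C3, which is also a methylene end with two hydrogens. The two substituents therefore stand on the inner carbons of the arms, and the outer carbons carry hydrogen alone.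

Which bonds change? C6 and C3 share no bond in the reactant, and C6-C3 forms in this step. C6-C1 drops to a single bond. C9-C3 drops to a single bond as well. No bond breaks.

What is new in the product? The new feature is a five-membered carbon ring. The formal positive charge now stands on C1, beside its methyl group. The oxygen is now a hydroxyl group, and its carbon has a double bond to C9, which bears the chlorine atom.

Barriers from the reactant at its lowest located minimum, in electronic energy, in the gas phase, on geometries optimised at B3LYP-D3(BJ)/def2-SVP.

-0.3 kcal/mol: by so much this step's barrier moves from M06-2X/def2-TZVP, 13.8 kcal/mol, to ωB97M-V/def2-TZVP, 13.5 kcal/mol. Over 130 steps of the class, computed alike, that change has a median of -0.7 kcal/mol; its middle eight tenths run from -1.4 kcal/mol to -0.2 kcal/mol: this step lies inside that span. The barrier at M06-2X/def2-TZVP with the class's median added came within 0.7 kcal/mol of the barrier at ωB97M-V/def2-TZVP in eight of ten or more of these steps: allow for as much on a next step of the class. For this step too the sum came within the allowance: 13.1 kcal/mol, 0.4 kcal/mol from its barrier at ωB97M-V/def2-TZVP; with nothing added the two barriers lie 0.3 kcal/mol apart; this step is itself among the 130 steps counted.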